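The forecaster could see the structures and the bonds that change, and no number of the calculation. The reaction as drawn is `c1([C@@]2(C)CCC[N:2]2CCC[CH2:1][Br:3])nc2c([nH]1)cc(cc2C(N)=O)C(F)(F)F>>c12[nH]c(nc1c(cc(C(F)(F)F)c2)C(N)=O)[C@@]1([N+:2]2(CCC1)[CH2:1]CCC2)C.[Br-:3]`.

The reaction is a cyclisation in which an amine displaces bromide from its own chain.

The reactant holds a saturated five-membered ring with one nitrogen. That nitrogen is N2, and its side chain of four carbons bears Br3 on C1. Here N2-C1 forms and C1-Br3 breaks. In the product two five-membered rings share one positively charged nitrogen, and bromide stands apart as an anion.

How high should the barrier be? The forecaster reasoned that a neutral molecule becoming an ion pair would need much charge separation before the energy turned over. It reasoned that the tether would bring N2 close to C1. The forecaster expected some cost from bending the tether toward a line through N2, C1 and Br3. The forecaster judged that the trifluoromethyl and amide groups would pull a little density from N2. It thought that the ring hydrogen and the amide hydrogens could stabilise the departing bromide. A good leaving group like bromide should help too. The forecaster concluded with a single figure for the barrier.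

What should the transition state look like? The forecaster pictured a late transition state with C1-Br3 strongly stretched and N2-C1 fairly short.

Now to the energies. Energies and coordinates were produced by a neural network potential named OrbMol v2. Barriers count from the path's first minimum, as gas-phase electronic energy, unless noted.

What is the barrier? The computation finds a 25.9 kcal/mol barrier. The blind forecast of 25.0 kcal/mol for the barrier came out 0.9 kcal/mol too low. A single starting conformer stands behind the barrier.

What does the whole step yield? It comes to a -6.7 kcal/mol reaction energy between the two end minima, with the products still together as an ion pair.

What of the breaking bond? The optimised structures have C1-Br3 at 1.95 Å at the reactant end and a C1-Br3 distance of 2.42 Å at the saddle point. The forecast of 2.60 Å for C1-Br3 ended up 0.18 Å too long.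

Lengths are one measure, and bond orders are another. Bond orders are Wiberg's, by GFN2-xTB. The two changing bonds appear as C1-Br3 with a bond order of 0.60 at the transition state and N2-C1 with a bond order of 0.29. By these bond orders, the transition state lies earlier than the forecaster pictured.

What remains is the forming bond. The computed geometries hold an N2-C1 distance of 1.51 Å at the end of the path and an N2-C1 distance of 2.05 Å at the saddle point. The forecast of 2.08 Å for N2-C1 turned out 0.03 Å too long. The potential aims to copy ωB97M-V/def2-TZVPD.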